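`[H]/N=C1/CCC[CH2:4][O:2]1`

Bonds to make and break, H4a-H4b, C4-H4a, C4-H4b and C4-O2, in the reaction as drawn: `[H]/N=C1/CCC[CH2:4][O:2]1>>[H][H].[H]/N=C1/CCC[C-:4]=[O+:2]1`. In this step, as in every member of its class, a hydrogen-hydrogen bond forms, two carbon-hydrogen bonds break and a carbon-oxygen single bond becomes a double bond; the members are steps that start from one molecule, all from two public data sets and recomputed here. The class takes in which changing bonds share an atom and leaves out all else in a structure; in size the members go up to 8 non-hydrogen atoms. Now the drawing itself, for my own notes. The reactant is one neutral molecule built on a six-membered ring of five carbons and one oxygen. O2 is that ring oxygen, and it has two neighbours: C4 and the ring carbon that carries the imine, a double bond out of the ring to a nitrogen with one hydrogen on it. From that imine carbon the ring runs through four methylene groups back to O2, and C4 is the methylene bonded to O2. Besides O2, C4 holds H4a, H4b and the next ring methylene. Worth remembering: both hydrogens sit on the same carbon. C4-H4a breaks, C4-H4b breaks, and H4a-H4b forms, which gives a molecule of dihydrogen as the second product. C4-O2 rises to a double bond. New in the ring product: C4 has no hydrogen left, its neighbours are O2 and the ring methylene, and it is drawn with a formal minus charge, with a formal plus charge on O2. At the saddle point H4a, H4b and C4 make up the three-membered ring of the reacting atoms, and O2 lies outside it. One level throughout, B3LYP-D3(BJ)/def2-SVP, geometries and harmonic frequencies included; 298.15 K, an ideal gas at 1 atm; in this class one molecule passes through the saddle point; each barrier is taken from the minimum at the reactant end of the path. To reach a free energy of activation the electronic barrier is corrected for zero-point energy, for thermal enthalpy and, through minus the temperature times its change, for entropy. This step's barrier: 91.6 kcal/mol in electronic energy, 84.4 kcal/mol in free energy; the correction is -7.2 kcal/mol. A lone molecule gives up neither its translation nor much of its rotation on the way up, so the entropy term stays small: -0.3 kcal/mol. Four in five of 64 counted steps of the class show a correction from -7.2 kcal/mol to -6.1 kcal/mol, median -6.5 kcal/mol; this step's correction lies at the lower end of that range. With 6.5 kcal/mol taken off, the electronic barrier met the barrier in free energy within 0.7 kcal/mol in at least four of five counted steps; the same serves for a further step of the class. Checked on this step itself: 85.1 kcal/mol from the rule, 84.4 kcal/mol from the calculation, a distance of 0.7 kcal/mol, inside the margin.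

How often such an estimate holds was counted on some computed cases of the class; for further cases it may hold less often.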